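`O=[CH:9][C@@H:3]1NC[C@@H:8]1[OH:6]`

Student: How much does the barrier of this step differ from one level of theory to another?

Tutor: Begin with the ring of four atoms in which the bonds change at the saddle point, O6, C9, C3 and C8, and find those atoms in the step as drawn, `O=[CH:9][C@@H:3]1NC[C@@H:8]1[OH:6]>>C1N[CH:3]=[CH:8]1.O=[CH:9][OH:6]`. In the reactant `O=[CH:9][C@@H:3]1NC[C@@H:8]1[OH:6]`, C3 bears the formyl group, whose carbon is C9, and C8 bears the hydroxyl group, whose oxygen is O6. C3 and C8 are neighbours in a drawn ring that also holds the nitrogen and a methylene carbon. Now go round the reacting atoms bond by bond. O6-C9 forms. C3-C9 breaks. O6-C8 breaks. C8-C3 rises to a double bond. The formyl carbon departs with the hydroxyl group as `O=CO`, and the nitrogen ring remains as `C1=CNC1`.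

The saddle point and the minima on both sides were optimised at B3LYP-D3(BJ)/def2-SVP, and each other level here is a single point on those geometries. So three questions are open. How high is the barrier at each level? What energy lies between the two ends of the path at each level? And how large is each shift against the level of the geometries?

Energies are given in electronic energy at B3LYP-D3(BJ)/def2-SVP in the gas phase, unless something else is named, and a barrier is counted from the minimum at the reactant end of the path. For the step from `O=C[C@@H]1NC[C@@H]1O`, the calculation finds a barrier of 62.4 kcal/mol in electronic energy above the minimum at the reactant end of the path at B3LYP-D3(BJ)/def2-SVP in the gas phase. With the dispersion term removed, the same saddle point has a barrier of 62.4 kcal/mol in electronic energy above the minimum at the reactant end of the path at B3LYP/def2-SVP//B3LYP-D3(BJ)/def2-SVP in the gas phase. Two further levels change both the density functional and the basis set. The first of them gives a barrier of 66.8 kcal/mol in electronic energy above the minimum at the reactant end of the path at M06-2X/def2-TZVP//B3LYP-D3(BJ)/def2-SVP in the gas phase. The second yields a barrier of 64.5 kcal/mol in electronic energy above the minimum at the reactant end of the path at ωB97M-V/def2-TZVP//B3LYP-D3(BJ)/def2-SVP in the gas phase.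

Now the two ends of the path, in the same order of levels. We begin with a reaction energy in electronic energy between the minima at the two ends of the path at B3LYP-D3(BJ)/def2-SVP in the gas phase that comes to 6.3 kcal/mol. Next stands a reaction energy in electronic energy between the minima at the two ends of the path at B3LYP/def2-SVP//B3LYP-D3(BJ)/def2-SVP in the gas phase that comes to 4.8 kcal/mol. The third entry is a reaction energy in electronic energy between the minima at the two ends of the path at M06-2X/def2-TZVP//B3LYP-D3(BJ)/def2-SVP in the gas phase that comes to 6.4 kcal/mol. The fourth is a reaction energy in electronic energy between the minima at the two ends of the path at ωB97M-V/def2-TZVP//B3LYP-D3(BJ)/def2-SVP in the gas phase that comes to 7.1 kcal/mol.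

That leaves the shifts, and the dispersion term comes up for its own account. At B3LYP-D3(BJ)/def2-SVP, in electronic energy, the D3(BJ) dispersion term moves the barrier, counted from the minimum at the reactant end of the path, by 0.1 kcal/mol, which counts as about the same. What about the two levels with the other basis set? In electronic energy in the gas phase, the change from B3LYP-D3(BJ)/def2-SVP to M06-2X/def2-TZVP//B3LYP-D3(BJ)/def2-SVP raises the barrier, counted from the minimum at the reactant end of the path, by 4.4 kcal/mol. As for the remaining level, in electronic energy in the gas phase, the change from B3LYP-D3(BJ)/def2-SVP to ωB97M-V/def2-TZVP//B3LYP-D3(BJ)/def2-SVP raises the barrier, counted from the minimum at the reactant end of the path, by 2.1 kcal/mol.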